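In `C/[CH:3]=[N+:5](/C)[O-:2].NC(=O)[CH:7]=[CH2:9]>>C[C@@H:3]1[N:5](C)[O:2][CH2:9][C@@H:7]1C(N)=O` the bonds to make are C3-C7 and O2-C9. The step drawn here, read from left to right, is a 1,3-dipolar cycloaddition of a nitrone to an alkene. Alongside the two new bonds, C3-N5 drops to a single bond and C7-C9 drops to a single bond; neither pair of atoms comes apart. The left side holds two molecules. The nitrone has its three reacting atoms in a row: C3 carries one hydrogen and a methyl group and is double-bonded to N5, N5 carries a second methyl group and a formal positive charge, and O2, bonded to N5, carries a formal negative charge. The alkene is acrylamide: C7 carries one hydrogen and the carbamoyl group, and C9 is a methylene end. The right side holds one neutral molecule, an isoxazolidine, whose five-membered ring runs C3, N5, O2, C9, C7 and back to C3. The formal charges on N5 and O2 are absent on this side. C3 keeps its hydrogen and methyl group, C7 keeps its hydrogen and carbamoyl group, and both are drawn as defined stereocentres. C9 is a ring methylene on O2, and N5 is a ring nitrogen bearing its methyl group. Each reaction energy is taken between the separate, relaxed molecules of the two sides; all energies are electronic energies in the gas phase; the geometries come from B3LYP-D3(BJ)/def2-SVP and stay the same at both levels. At B3LYP-D3(BJ)/def2-SVP this step's reaction energy is -29.7 kcal/mol; at ωB97M-V/def2-TZVP it is -32.0 kcal/mol; the shift is -2.3 kcal/mol. For this class (482 counted steps), the same change of level shifts the reaction energy by -3.8 kcal/mol in the median, by -6.0 kcal/mol to -2.4 kcal/mol in eight of ten; this step is among those counted and lies over that span. As to a further step of the class, take 3.8 kcal/mol off the value at B3LYP-D3(BJ)/def2-SVP, and the result estimates that step's reaction energy at ωB97M-V/def2-TZVP, usually to within 2.2 kcal/mol, that span's farthest reach from its median; the margin is on the shift between the two levels alone, not on how accurate either level is. This step by the rule: -29.7 kcal/mol less 3.8 kcal/mol comes to -33.5 kcal/mol; the value computed at ωB97M-V/def2-TZVP is -32.0 kcal/mol; the difference, 1.5 kcal/mol, is inside the margin; a step beyond the span's end nearer the median can still lie inside the margin, which is the span's longer side.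

How often such an estimate holds was counted on some computed cases of the class; for further cases it may hold less often.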